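The ketene `O=[C:2]=[CH:8]F` carries a fluorine atom and one hydrogen on C8, and C8 is doubly bonded to the central carbon C2, which holds a terminal oxygen by a second double bond. The aldehyde `COC(C[CH:4]=[O:6])OC` has its carbonyl group in C4 and O6. C4 bears one hydrogen and a methylene group, and that methylene group is joined to a carbon with one hydrogen and two methoxy groups, a dimethyl acetal. The fluorine stands directly on C8, whereas the acetal carbon stands two bonds away from C4. The reaction as drawn is `O=[C:2]=[CH:8]F.COC(C[CH:4]=[O:6])OC>>COC(C[C@H:4]1[C@@H:8](F)[C:2](=O)[O:6]1)OC`. The step drawn here, read from left to right, is a [2+2] cycloaddition of a ketene with a carbonyl compound to a beta-lactone.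

Two new bonds join the molecules. C8-C4 forms between the fluorine-bearing carbon of the ketene and the carbonyl carbon of the aldehyde, and C2-O6 forms between the central ketene carbon and the carbonyl oxygen. In the same step C8-C2 drops to a single bond and C4-O6 drops to a single bond. The double bond from C2 to its terminal oxygen is drawn on both sides of the arrow, as are the acetal carbon and its two methoxy groups. The product contains a new four-membered ring of C2, C8, C4 and O6, in which C2 is a carbonyl carbon. C8 now bears fluorine and hydrogen, and C4 bears hydrogen and the methylene group. Neither C4 nor C8 is a stereocentre in the reactants; in the product as drawn both are, each with a defined configuration.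

Both barriers are electronic energies in the gas phase, counted from the separated molecules, on geometries from B3LYP-D3(BJ)/def2-SVP. 12.4 kcal/mol at B3LYP-D3(BJ)/def2-SVP, 16.4 kcal/mol at B3LYP-D3(BJ)/def2-TZVP: this step's barrier moves by +4.0 kcal/mol between the two. Of its class 357 steps are computed alike: for them that move has a median of +3.0 kcal/mol, and eight of ten lie between +2.2 kcal/mol and +4.1 kcal/mol: this step lies inside that span. For a next step of this class computed alike: add the class's median to the barrier at B3LYP-D3(BJ)/def2-SVP and allow for 1.1 kcal/mol: so near the sum came to the barrier at B3LYP-D3(BJ)/def2-TZVP in eight of ten or more of these steps. For this step too the sum came within the allowance: 15.4 kcal/mol, 1.0 kcal/mol from its barrier at B3LYP-D3(BJ)/def2-TZVP.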